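What did the forecaster think on first seeing these structures? Here they are, and you should keep your eye on the labels: `COC(OC)/[C:5](=[CH:6]/[CH:2]=[N:1]/C)[CH3:7]>>COC(OC)[C:5](/[CH:6]=[CH:2]\[NH:1]C)=[CH2:7]`. The forecaster reasoned that H7 would travel within one molecule along a conjugated chain and that the double bonds of the chain would shift by one position. As drawn, from left to right, this step is a [1,5] sigmatropic shift of hydrogen from a methyl group, cis to the imine carbon and facing the lone pair of nitrogen, to the nitrogen of a 1-azadiene, giving a dienamine.

Now read the drawing atom by atom with me. C7 is a methyl carbon attached to C5. C5 carries the dimethoxymethyl group and is double-bonded to C6. C6 is joined to C2, and C2 is double-bonded to N1, which bears a second methyl group. What changes? H7-C7 breaks and H7-N1 forms. C7-C5 and C6-C2 each rise to a double bond, and C5-C6 and C2-N1 each drop to a single bond.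

How high should the climb be? The forecaster reasoned that a strong carbon-hydrogen bond would have to stretch during the shift. It reasoned that the chain would also have to fold into an unfavourable, nearly planar cisoid arrangement. The forecaster judged that an all-carbon chain would need considerable heat for this. It reasoned that a nitrogen end would lower that demand only slightly because nitrogen would accept hydrogen somewhat better than carbon. The forecaster concluded that these demands would set the barrier.

And what should the transition state look like? The forecaster pictured the hydrogen roughly midway between C7 and N1. It reasoned that both partial bonds would be stretched from their equilibrium values by a similar fraction. The forecaster argued that H7-N1 would be somewhat shorter than H7-C7 at that point because it assumed a nitrogen-hydrogen bond to be shorter at equilibrium than a carbon-hydrogen bond. The forecaster concluded that the transition state should be central.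

Now for the calculation, and you need its convention before any energy: unless the sentence names something else, read every energy as electronic energy at ωB97M-V/def2-TZVP on geometries from B3LYP-D3(BJ)/def2-SVP in the gas phase and every barrier as measured from the minimum at the reactant end of the path. Let us take the climb itself. Level after level on the same structures (the saddle point and the minima on both sides, from B3LYP-D3(BJ)/def2-SVP), the barrier in electronic energy above the minimum at the reactant end of the path in the gas phase reads 26.1 kcal/mol at B3LYP-D3(BJ)/def2-SVP, 29.8 kcal/mol at B3LYP-D3(BJ)/6-31G(d), 29.2 kcal/mol at M06-2X/6-311+G(d,p), 29.5 kcal/mol at M06-2X/def2-TZVP and 30.0 kcal/mol at ωB97M-V/def2-TZVP. The blind forecast of 37.0 kcal/mol for the barrier in electronic energy above the minimum at the reactant end of the path at ωB97M-V/def2-TZVP//B3LYP-D3(BJ)/def2-SVP in the gas phase was 7.0 kcal/mol too high. What separates the two ends of the path? The step comes with a reaction energy that comes to 5.1 kcal/mol between the minima at the two ends of the path, in electronic energy at ωB97M-V/def2-TZVP//B3LYP-D3(BJ)/def2-SVP in the gas phase.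

Next, the geometry, starting on the carbon side. The reactant holds its migrating hydrogen with an H7-C7 distance of 1.10 Å at the reactant end of the path. The optimised structure of the transition state has an H7-C7 distance of 1.41 Å at the transition state. The forecast of 1.40 Å for H7-C7 was 0.01 Å too short, which counts as a hit.

What about the nitrogen side? The product has an H7-N1 distance of 1.02 Å at the product end of the path. At the transition state you find an H7-N1 distance of 1.31 Å at the transition state. The forecast of 1.33 Å for H7-N1 was 0.02 Å too long, which counts as a hit.

You need one more convention for the electronic picture: the charges are IAO charges and the bond orders are of Wiberg's kind, in the IAO basis, at B3LYP-D3(BJ)/def2-SVP. What does the migrating hydrogen carry? H7 begins with a charge of 0.15 e on H7 at the reactant end of the path, and the same atom shows a charge of 0.21 e on H7 at the transition state.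

Which bond orders describe the transition state? The calculation shows a bond order of 0.46 for H7-N1 and a bond order of 0.43 for H7-C7. Along the chain you read a bond order of 1.32 for C7-C5 and a bond order of 1.33 for C6-C2. Beside them stand a bond order of 1.47 for C5-C6 and a bond order of 1.54 for C2-N1.

What does the motion across the barrier look like? This structure has a single imaginary frequency of 1781i cm-1. H7-N1 makes up 52% of the stretching of the two forming and breaking bonds in the imaginary mode, and H7-C7 makes up 48% of the stretching of the two forming and breaking bonds in the imaginary mode.

And how far along are the bonds? H7-N1 stands at 51% of its change in bond order at the transition state, and H7-C7 stands at 55% of its change in bond order. On average the two forming and breaking bonds stand at 53% of their change in bond order, and the structure has a synchronicity of 0.97 at the transition state. Now the look of the transition state: the blind forecast that the transition state would be central holds: this is a central transition state.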